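The azine `C[c:5]1[n:6][n:7][cH:3][n:2][n:10]1` carries a methyl group on C5 and a hydrogen atom on C3, and each of these two carbon atoms has nitrogen neighbours on both sides: N6 and N10 at C5, N7 and N2 at C3. The alkene `CS[CH:4]=[CH2:8]` has a sulfur atom on C4, and that sulfur bears a methyl group of its own; C8 is a methylene end with two hydrogen atoms. Drawn as a whole, the step is `C[c:5]1[n:6][n:7][cH:3][n:2][n:10]1.CS[CH:4]=[CH2:8]>>CS[C@H:4]1[C@:5]2(C)[N:6]=[N:7][C@@H:3]([N:2]=[N:10]2)[CH2:8]1`. The step drawn here, read from left to right, is a Diels-Alder reaction of an azine with an alkene.

The azine is a six-membered ring of four nitrogen atoms and two carbon atoms. The drawing pairs the two alkene carbons with the two ring carbons: C4 goes to C5 and C8 goes to C3, so the carbon with the methyl group meets the carbon with the sulfur atom. Two bonds form, C5-C4 and C3-C8. C4-C8 drops to a single bond. N6-N7 rises to a double bond, and so does N10-N2. C5-N6, C5-N10, N7-C3 and N2-C3 each drop to a single bond. In the drawn product, C5 and C3 are joined by three bridges of two atoms each: N6-N7, N10-N2 and C4-C8. C5 keeps its methyl group, C3 its hydrogen atom and C4 its sulfur atom, and all four nitrogen atoms remain in the molecule.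

The drawing fixes the two ends of the step and leaves the path open. Where on the path does the transition state lie, and how high does it stand? Do C5-C4 and C3-C8 change together or one after the other? Does an intermediate interrupt the path?

The two new bonds are the ones to watch, through their lengths and their bond orders. For these bonds, by bond order is meant the Wiberg bond order in the IAO basis, by charge the IAO charge. For the profile, energies are given in electronic energy at B3LYP-D3(BJ)/def2-SVP in the gas phase, unless something else is named, and a barrier is counted from the complex of the two partners.

Along the path, the gaps between the ring carbons and the alkene carbons are what to look at, and 24% into the stretch of the path in which the bonds change, the electronic energy at B3LYP-D3(BJ)/def2-SVP in the gas phase stands at 12.2 kcal/mol above the complex of the two partners; C5-C4 is 2.59 Å long (bond order 0.10), C3-C8 is 2.26 Å long (0.18).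

Next comes the top of the profile. The transition state comes at 47% of the stretch of the path in which the bonds change. The step has a barrier of 17.8 kcal/mol in electronic energy above the complex of the two partners at B3LYP-D3(BJ)/def2-SVP in the gas phase, and next to it stands a barrier of 21.3 kcal/mol in electronic energy above the complex of the two partners at ωB97M-V/def2-TZVP//B3LYP-D3(BJ)/def2-SVP in the gas phase. How far have the bond changes come at that saddle point? Judged by how far the bond changes have come, the transition state is early.

On the order of the two new bonds, along the path C5-C4 lags behind C3-C8. C3-C8 reaches half of its change at 46% of the stretch of the path in which the bonds change, and C5-C4 reaches half of its change at 67% of that stretch. What of an intermediate? The path runs in one stage.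

Past the saddle point, the same two carbon pairs are again the place to look. In the calculation, 76% into the stretch of the path in which the bonds change, the electronic energy at B3LYP-D3(BJ)/def2-SVP in the gas phase stands at 8.6 kcal/mol above the complex of the two partners; C5-C4 is 2.08 Å long (bond order 0.56), C3-C8 is 1.63 Å long (0.85).

The point at 76% of that stretch is not the path's end: its energy stands 20.3 kcal/mol above the minimum at the product end of the path. The step comes with a -11.7 kcal/mol reaction energy in electronic energy between the minima at the two ends of the path at B3LYP-D3(BJ)/def2-SVP in the gas phase. B3LYP-D3(BJ)/def2-SVP puts this step's reaction energy too high: on the same geometries ωB97M-V/def2-TZVP gives -17.0 kcal/mol.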